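Question: how high is the barrier for the addition of `[CH2:2]=[O:5]` to `C=C(C)C(=C)OC`, and how does the value depend on the way it is quoted?

Read the structures as drawn. In the diene `CO[C:9]([C:7](C)=[CH2:8])=[CH2:4]`, C9 carries a methoxy group and C7 a methyl group, while C4 and C8 are the two methylene ends. Formaldehyde offers only C2 and O5. The bonds C8-C2 and C4-O5 form, and the product `CO[C:9]1=[C:7](C)[CH2:8][CH2:2][O:5][CH2:4]1` holds a six-membered ring. C4-C9, C7-C8 and C2-O5 drop to single bonds, and C7-C9 rises to a double bond, which bears the methoxy and the methyl group.

The forecaster reasoned that the methoxy group on C9 makes C4 the most nucleophilic carbon of the diene. It reasoned that the natural partner of C4 would be the carbonyl carbon C2. In the path asked about C4 goes to O5, so the forecaster judged the pairing mismatched and expected a barrier above that of a matched case. The small size of formaldehyde should add no great penalty, in the forecaster's view. For the reaction energy, the forecaster argued that two pi bonds are traded for two sigma bonds, and it expected a strongly exothermic ring closure.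

Now the energies, with the convention stated once: barriers are counted from the separated molecules; unless something else is named they are given in electronic energy, in the gas phase, at ωB97M-V/def2-TZVP//B3LYP-D3(BJ)/def2-SVP. For this saddle point the calculation gives a 25.5 kcal/mol barrier in electronic energy above the separated molecules at ωB97M-V/def2-TZVP//B3LYP-D3(BJ)/def2-SVP in the gas phase. On the barrier: the blind forecast of 23.0 kcal/mol for the barrier in electronic energy above the separated molecules at ωB97M-V/def2-TZVP//B3LYP-D3(BJ)/def2-SVP in the gas phase was 2.5 kcal/mol too low. Across the two sides of the step there is a reaction energy in electronic energy between the separate, relaxed molecules of the two sides at ωB97M-V/def2-TZVP//B3LYP-D3(BJ)/def2-SVP in the gas phase that comes to -27.4 kcal/mol. The blind forecast of -27.0 kcal/mol for the reaction energy in electronic energy between the separate, relaxed molecules of the two sides at ωB97M-V/def2-TZVP//B3LYP-D3(BJ)/def2-SVP in the gas phase was 0.4 kcal/mol too high, which counts as a hit.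

The same saddle point can be quoted at other levels: keeping the structures of the saddle point and of the minima on both sides as B3LYP-D3(BJ)/def2-SVP gave them, the barrier in electronic energy above the separated molecules in the gas phase is 19.3 kcal/mol at B3LYP-D3(BJ)/def2-SVP, 18.3 kcal/mol at B3LYP-D3(BJ)/6-31G(d), 22.6 kcal/mol at M06-2X/6-31G(d), 25.7 kcal/mol at M06-2X/def2-TZVP and 25.5 kcal/mol at ωB97M-V/def2-TZVP. Against the level of the geometry itself, each shift can be stated in turn. In electronic energy in the gas phase, the change from B3LYP-D3(BJ)/def2-SVP to B3LYP-D3(BJ)/6-31G(d)//B3LYP-D3(BJ)/def2-SVP moves the barrier, counted from the separated molecules, by 1.0 kcal/mol, which counts as about the same. In electronic energy in the gas phase, the change from B3LYP-D3(BJ)/def2-SVP to M06-2X/6-31G(d)//B3LYP-D3(BJ)/def2-SVP raises the barrier, counted from the separated molecules, by 3.3 kcal/mol. In electronic energy in the gas phase, the change from B3LYP-D3(BJ)/def2-SVP to M06-2X/def2-TZVP//B3LYP-D3(BJ)/def2-SVP raises the barrier, counted from the separated molecules, by 6.4 kcal/mol.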